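`COC(=O)[C@@:6]12[C@@H](OC)C[C@@H:2]([CH:9]=[CH:7]1)[O:3][C:1]2=O`

Start with what the drawing offers. C6 is a quaternary ring carbon: it carries the ester group, it is bonded to the lactone carbonyl carbon C1 and to the alkene carbon C7, and its fourth neighbour is the ring carbon with the methoxy group. C2 sits at the other bridgehead, with the lactone oxygen O3, the alkene carbon C9 and a methylene group as neighbours. A lactone bridge spans a six-membered carbon ring. The step as drawn is `COC(=O)[C@@:6]12[C@@H](OC)C[C@@H:2]([CH:9]=[CH:7]1)[O:3][C:1]2=O>>COC(=O)[C:6]1=[CH:7][CH:9]=[CH:2]C[C@@H]1OC.O=[C:1]=[O:3]`.

The step drawn here, read from left to right, is a retro-Diels-Alder loss of carbon dioxide from the bicyclic adduct of a 2-pyrone and an alkene.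

Two bonds break, C6-C1 and C2-O3. C7-C9 drops to a single bond. C6-C7, C9-C2 and O3-C1 each rises to a double bond.

The forecaster expected both bonds to break in one event with a single transition state. It reasoned that C2-O3 was the weaker bond and that its cleavage would leave a well stabilised carboxylate-like fragment. The forecaster thought that C6-C1 at the quaternary C6 would be held more tightly, so C2-O3 should change sooner. The forecaster judged that the energy released should draw the transition state toward the start of the path. It reasoned that the stretching needed before the electrons reorganize should push it back, and it judged the transition state to be central. The forecaster inferred its barrier from the view that such extrusions should need heat and yet go readily.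

Now to the calculation. For all that comes, energies are given in electronic energy at B3LYP-D3(BJ)/def2-SVP in the gas phase, unless something else is named, and a barrier is counted from the minimum at the reactant end of the path. In the same way, by bond order is meant the Wiberg bond order in the IAO basis, by charge the IAO charge. The two bonds to watch along the path are C6-C1 and C2-O3. At 5% of the stretch of the path in which the bonds change the electronic energy at B3LYP-D3(BJ)/def2-SVP in the gas phase is 6.8 kcal/mol above the minimum at the reactant end of the path, with C6-C1 at 1.57 Å (bond order 0.87), C2-O3 at 1.63 Å (0.79).

Where does the transition state lie? The transition state lies at 50% of the stretch of the path in which the bonds change. The atoms to look at there are C1 and O3 with their neighbours C6 and C2. At 50% of the stretch of the path in which the bonds change the electronic energy at B3LYP-D3(BJ)/def2-SVP in the gas phase is 27.8 kcal/mol above the minimum at the reactant end of the path, with C6-C1 at 1.86 Å (bond order 0.54), C2-O3 at 2.12 Å (0.29). At 50% of that stretch the path is not yet at its end: the energy there lies 40.9 kcal/mol above the minimum at the product end of the path. The calculation gives a reaction energy of -13.1 kcal/mol in electronic energy between the minima at the two ends of the path at B3LYP-D3(BJ)/def2-SVP in the gas phase.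

Do the two bonds change together or one after the other? The blind forecast that C2-O3 would change before C6-C1 along the path holds: along the path C6-C1 lags behind C2-O3. In figures, C2-O3 reaches half of its change at 38% of the stretch of the path in which the bonds change, and C6-C1 reaches half of its change at 56% of that stretch.

How many stages does the path run in? The blind forecast that the path would run in one stage holds: the path runs in one stage.

And how far along are the bond changes at the transition state? The blind forecast that the transition state would be central holds: judged by how far the bond changes have come at the transition state, 54% on average (under 40% early, over 60% late), the transition state is central; the per cent of the stretch says where it lies on the way, which is another measure.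

How high is the barrier? The calculation has a barrier of 34.5 kcal/mol in electronic energy above the minimum at the reactant end of the path at ωB97M-V/def2-TZVP//B3LYP-D3(BJ)/def2-SVP in the gas phase. The path's own figure is a barrier of 27.8 kcal/mol in electronic energy above the minimum at the reactant end of the path at B3LYP-D3(BJ)/def2-SVP in the gas phase. The blind forecast of 31.0 kcal/mol for the barrier in electronic energy above the minimum at the reactant end of the path at B3LYP-D3(BJ)/def2-SVP in the gas phase was 3.2 kcal/mol too high.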